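I start with what is drawn. The reactant is `Clc1ccccc1[C@@H:6]([CH:2]=[CH2:7])[O:8][C:4]#[N:1]`. C6 carries three things: the ortho-chlorophenyl ring, the vinyl group made of C2 and C7, and the oxygen O8 of a cyanate group. O8 is joined to C4, and C4 is triply bonded to N1. The product is `Clc1ccccc1/[CH:6]=[CH:2]\[CH2:7][N:1]=[C:4]=[O:8]`. I trace the changes. O8-C6 breaks. N1-C7 forms at the other end of the allyl unit. C6-C2 and C4-O8 rise to double bonds, C2-C7 drops to a single bond, and N1-C4 drops from a triple to a double bond. The reacting atoms N1, C4, O8, C6, C2 and C7 close a ring of six atoms at the transition state.

Now the expectations, made from the structures alone. The forecaster reasoned that the new double bond would be conjugated with the aryl ring in the product. It reasoned that an isocyanate group should lie well below a cyanate group in energy, so a strongly exothermic step was expected. For the barrier, the forecaster thought that such six-centre shifts should be fairly easy. The forecaster argued that the benzylic position of C6 would weaken the breaking bond. It reasoned that the cis geometry of the product and the ortho chlorine would add some cost.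

I need a convention for the energies: what follows is electronic energy at ωB97M-V/def2-TZVP on geometries from B3LYP-D3(BJ)/def2-SVP in the gas phase wherever nothing else is named, with each barrier counted from the reactant at its lowest located minimum. For the saddle point the calculation gives a barrier in electronic energy above the reactant at its lowest located minimum at ωB97M-V/def2-TZVP//B3LYP-D3(BJ)/def2-SVP in the gas phase that comes to 20.3 kcal/mol. On the height of that climb, the blind forecast of 24.0 kcal/mol for the barrier in electronic energy above the reactant at its lowest located minimum at ωB97M-V/def2-TZVP//B3LYP-D3(BJ)/def2-SVP in the gas phase was 3.7 kcal/mol too high. The overall change comes out as a reaction energy in electronic energy between the separate, relaxed molecules of the two sides at ωB97M-V/def2-TZVP//B3LYP-D3(BJ)/def2-SVP in the gas phase that comes to -27.1 kcal/mol. The blind forecast of -30.0 kcal/mol for the reaction energy in electronic energy between the separate, relaxed molecules of the two sides at ωB97M-V/def2-TZVP//B3LYP-D3(BJ)/def2-SVP in the gas phase was 2.9 kcal/mol too low.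

Next I go through the kinds of energy. With the vibrational ground level included, going from electronic energy to electronic energy with zero-point energy at B3LYP-D3(BJ)/def2-SVP in the gas phase moves the barrier, counted from the reactant at its lowest located minimum, by 0.7 kcal/mol, which counts as about the same. The enthalpy of activation is the heat content of the saddle point minus that of the reactant, thermal terms included. Here, going from electronic energy to enthalpy at B3LYP-D3(BJ)/def2-SVP in the gas phase lowers the barrier, counted from the reactant at its lowest located minimum, by 1.1 kcal/mol. Then the free energy: I find a barrier in free energy (harmonic, 1 atm) above the reactant at its lowest located minimum at ωB97M-V/def2-TZVP//B3LYP-D3(BJ)/def2-SVP in the gas phase that comes to 20.7 kcal/mol. Treating the low modes differently leaves a barrier in free energy (low modes after Grimme, 1 atm) above the reactant at its lowest located minimum at ωB97M-V/def2-TZVP//B3LYP-D3(BJ)/def2-SVP in the gas phase that comes to 20.2 kcal/mol. Changing the standard state, I get a barrier in free energy (harmonic, 1 M) above the reactant at its lowest located minimum at ωB97M-V/def2-TZVP//B3LYP-D3(BJ)/def2-SVP in the gas phase that comes to 20.7 kcal/mol.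

Last, the starting point of the count. From the other zero the computed path has a barrier in electronic energy above the minimum at the reactant end of the path at ωB97M-V/def2-TZVP//B3LYP-D3(BJ)/def2-SVP in the gas phase that comes to 20.0 kcal/mol.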